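`C[C:5]1=[C:7](c2ccccc2Cl)[CH2:6]S[CH2:9]1>>C[c:5]1[c:7](-c2ccccc2Cl)[cH:6]s[cH:9]1.[H][H]`

`C[C:5]1=[C:7](c2cccc(C#N)c2)[CH2:6]S[CH2:9]1>>C[c:5]1[c:7](-c2cccc(C#N)c2)[cH:6]s[cH:9]1.[H][H]`

Each of the two reactions drawn here, read from left to right, is a loss of dihydrogen from a five-membered ring (a 1,4-elimination across the ring).

The same ring stands in the 2-chlorophenyl member and the 3-cyanophenyl member: five-membered, made of four carbons and one sulfur, with one carbon-carbon double bond. Each starting molecule is a dihydrothiophene carrying a methyl group and a substituted phenyl ring. Going round the ring from sulfur, C6 is a methylene carbon, C7 carries the phenyl ring, C5 carries the methyl group, and C9 is another methylene carbon bonded to sulfur. In both reactions the bonds C6-H6 and C9-H9 break and the new bond H6-H9 forms. Inside the ring, C7-C5 drops to a single bond, while C6-C7 and C5-C9 each rise to a double bond. The one change between the members lies on the phenyl ring attached to C7, and C7 stands next to C6, which gives up H6. In the 2-chlorophenyl member, chlorine sits on the phenyl carbon next to the one bonded to C7. In the 3-cyanophenyl member, the cyano group has one phenyl carbon between it and the carbon bonded to C7. The products are dihydrogen and a thiophene that keeps the methyl group on C5 and the phenyl ring on C7.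

Both kinds of energy rest on the geometries computed at B3LYP-D3(BJ)/def2-SVP, and the harmonic frequencies are computed there too; for either member a barrier is the height above the reactant at its lowest located minimum; at 1.0 kcal/mol or less a gap counts as too close to call; all barriers here come from one level, B3LYP-D3(BJ)/def2-SVP, in the gas phase; 298.15 K and 1 atm, ideal gas, are the conditions of the free energies.

In electronic energy the barrier is 60.7 kcal/mol for the 2-chlorophenyl member and 59.3 kcal/mol for the 3-cyanophenyl member; between the two lies a gap of 1.4 kcal/mol, the 3-cyanophenyl member being the lower.

The 2-chlorophenyl member comes to a barrier of 57.2 kcal/mol in free energy, the 3-cyanophenyl member to one of 55.5 kcal/mol; the gap is 1.7 kcal/mol, and the lower barrier is the 3-cyanophenyl member's.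

With the change of the kind of energy the 2-chlorophenyl member's barrier moves by -3.5 kcal/mol and the 3-cyanophenyl member's by -3.8 kcal/mol; with its sign, as the 3-cyanophenyl member's barrier less the 2-chlorophenyl member's, the gap reads -1.4 kcal/mol and then -1.7 kcal/mol: a move of 0.3 kcal/mol.

Among 245 counted pairs that 213 reactions of the class form, by size, the median move is 4.0 kcal/mol for a barrier and 0.3 kcal/mol for a gap, and eight gaps of ten move by 0.6 kcal/mol or less; of the 72 pairs whose gap is called in electronic energy, the order in free energy is the same in 52, the reverse in none and too close to call in 20; this pair is one of those counted.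

Where a further pair of the class comes in, carry the gap over from electronic energy to free energy unchanged and allow 0.6 kcal/mol, which covers eight cases of ten; a single barrier is another matter: its median move, 4.0 kcal/mol, is at least twice the gap's, 0.3 kcal/mol; how true the harmonic treatment is lies outside these numbers.

With 0.3 kcal/mol, the move of this pair's gap lies within the allowance of 0.6 kcal/mol; the pair's order holds: the 3-cyanophenyl member has the lower barrier in electronic energy and in free energy.

How often such an estimate holds was counted on some computed cases of the class; for further cases it may hold less often.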